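The forecaster saw the structures, the bonds that change, the level of theory and the medium. It saw no number from the calculation. The step is drawn as `COC(=O)[c:3]1[n:4][n:5][n:6](-c2cccc(F)c2)[n:1]1>>COC(=O)[C:3]#[N+:1][N-:6]c1cccc(F)c1.[N:4]#[N:5]`. As drawn, from left to right, this step is a loss of dinitrogen from a 2,5-disubstituted tetrazole to a nitrile imine.

The starting molecule has a five-membered ring of one carbon and four nitrogen atoms. C3 carries the methyl ester group and N6 carries a meta-fluorophenyl group. N1 lies between C3 and N6 and stays bonded to both. Two ring bonds break, C3-N4 and N6-N5. N4 and N5 stay bonded to each other and leave as dinitrogen. In the drawn product, C3 and N1 share a triple bond, N1 bears a positive formal charge and N6 a negative one.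

The forecaster reasoned that both ring bonds would lengthen in one motion. It expected a high-energy dipole to form, with the products lying well above the reactant in electronic energy. A step that uphill should have a late transition state with both breaking bonds far extended. The ester group was thought to spread charge in the forming dipole and to lower the barrier somewhat. The forecaster judged the effect of the fluorophenyl group on the barrier to be small. It reasoned that the ester-bearing carbon would take on triple-bond character readily, so the carbon-nitrogen ring bond should stretch further than the nitrogen-nitrogen ring bond. Lingering delocalisation was thought to hold the nitrogen-nitrogen bond back.

Now the energies. Unless something else is named, an energy here is an electronic energy at ωB97M-V/def2-TZVP on geometries from B3LYP-D3(BJ)/def2-SVP in the gas phase, and a barrier is counted from the reactant at its lowest located minimum. The calculation gives a 19.2 kcal/mol reaction energy in electronic energy between the separate, relaxed molecules of the two sides at ωB97M-V/def2-TZVP//B3LYP-D3(BJ)/def2-SVP in the gas phase. For the climb, the result is a barrier in electronic energy above the reactant at its lowest located minimum at ωB97M-V/def2-TZVP//B3LYP-D3(BJ)/def2-SVP in the gas phase that comes to 43.9 kcal/mol. The blind forecast of 37.0 kcal/mol for the barrier in electronic energy above the reactant at its lowest located minimum at ωB97M-V/def2-TZVP//B3LYP-D3(BJ)/def2-SVP in the gas phase lies 6.9 kcal/mol under the calculated value.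

Turning to the geometry, the optimised structures have C3-N4 measuring 1.36 Å at the reactant end of the path and C3-N4 measuring 1.79 Å at the transition state. The forecast of 2.05 Å for C3-N4 is 0.26 Å longer than the calculated value. The other ring bond that breaks appears with N6-N5 measuring 1.34 Å at the reactant end of the path and N6-N5 measuring 2.38 Å at the transition state. The forecast of 1.95 Å for N6-N5 is 0.43 Å shorter than the calculated value. The forecast that C3-N4 would stretch further than N6-N5 does not hold: the order is the reverse.

The bonding comes next. The charges are IAO charges and the bond orders are of Wiberg's kind, in the IAO basis, at B3LYP-D3(BJ)/def2-SVP. The two ring bonds that break appear with C3-N4 with a bond order of 0.49 at the transition state and N6-N5 with a bond order of 0.20. The bonds that remain have C3-N1 with a bond order of 1.79 and N5-N4 with a bond order of 2.65. The nitrogen that bears the aryl group shows N6 with a charge of 0.16 e at the reactant end of the path and N6 with a charge of -0.17 e at the transition state. In the departing pair, the calculation has N5 with a charge of -0.10 e at the reactant end of the path and N5 with a charge of 0.01 e at the transition state. Its partner shows N4 with a charge of -0.17 e at the reactant end of the path and N4 with a charge of 0.02 e at the transition state.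

What remains is the look of the path. The path runs in two stages through a single transition state, with no minimum between them. Along the path N6-N5 changes before C3-N4. In terms of progress, C3-N4 has made 63% of its change in bond order at the transition state. For the other ring bond, N6-N5 has made 84% of its change in bond order. Across the pair, on average the two breaking bonds stand at 73% of their change in bond order. The blind forecast that the transition state would be late holds: the saddle point is late.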